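A: Look at what surrounds the reacting atoms in `C1CCN([CH2:4]/[CH:7]=[CH:11]\[CH:1]=[CH:5]/[CH:9]=[CH2:10])C1>>C1CCN(\[CH:4]=[CH:7]/[CH:11]=[CH:1]\[CH:5]=[CH:9]/[CH3:10])C1`. C4 carries H4 and the nitrogen of a saturated five-membered ring. C7 opens a run of three alternating double bonds, and that run ends at the methylene carbon C10.

B: What has to change to reach the right-hand side?

A: H4-C4 breaks and H4-C10 forms. C4-C7, C11-C1 and C5-C9 each rise to a double bond, while C7-C11, C1-C5 and C9-C10 each drop to a single bond. The nitrogen then sits on a doubly bonded carbon, and C10 ends as a methyl group.

A: As drawn, from left to right, this step is a [1,7]-sigmatropic hydrogen shift.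

B: So what is open? How high is the saddle point, and does that figure stay put when the kind of energy or the level changes?

A: Start with the convention: unless something else is named, an energy here is an electronic energy at ωB97M-V/def2-TZVP on geometries from B3LYP-D3(BJ)/def2-SVP in the gas phase, and a barrier is counted from the reactant at its lowest located minimum. The step faces a 23.0 kcal/mol barrier in electronic energy above the reactant at its lowest located minimum at ωB97M-V/def2-TZVP//B3LYP-D3(BJ)/def2-SVP in the gas phase.

B: And once zero-point energy enters?

A: The calculation then has a 20.7 kcal/mol barrier in electronic energy with zero-point energy above the reactant at its lowest located minimum at ωB97M-V/def2-TZVP//B3LYP-D3(BJ)/def2-SVP in the gas phase.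

B: Thermal terms?

A: The enthalpy version is a 19.6 kcal/mol barrier in enthalpy above the reactant at its lowest located minimum at ωB97M-V/def2-TZVP//B3LYP-D3(BJ)/def2-SVP in the gas phase.

B: What exactly is the free energy of activation?

A: It is the difference between the transition state and the reactant, with thermal motion included at a stated temperature and standard state. Here the step has a 23.3 kcal/mol barrier in free energy (harmonic, 1 atm) above the reactant at its lowest located minimum at ωB97M-V/def2-TZVP//B3LYP-D3(BJ)/def2-SVP in the gas phase.

B: And the treatment of the low modes?

A: That version comes to a 22.4 kcal/mol barrier in free energy (low modes after Grimme, 1 atm) above the reactant at its lowest located minimum at ωB97M-V/def2-TZVP//B3LYP-D3(BJ)/def2-SVP in the gas phase.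

B: Now the standard state.

A: Both treatments return, first with a 23.3 kcal/mol barrier in free energy (harmonic, 1 M) above the reactant at its lowest located minimum at ωB97M-V/def2-TZVP//B3LYP-D3(BJ)/def2-SVP in the gas phase. The second carries a 22.4 kcal/mol barrier in free energy (low modes after Grimme, 1 M) above the reactant at its lowest located minimum at ωB97M-V/def2-TZVP//B3LYP-D3(BJ)/def2-SVP in the gas phase.

B: Keep the geometries and swap the level. What then?

A: The barrier in electronic energy above the reactant at its lowest located minimum in the gas phase, always with the saddle point and the minima on both sides as optimised at B3LYP-D3(BJ)/def2-SVP, comes to 15.6 kcal/mol at B3LYP-D3(BJ)/def2-SVP, 21.0 kcal/mol at M06-2X/6-311+G(d,p), 13.6 kcal/mol at PBE0-D3(BJ)/def2-SVP, 17.6 kcal/mol at ωB97X-D/def2-SVP and 23.0 kcal/mol at ωB97M-V/def2-TZVP.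

B: Take the geometry's own level as the reference. What does each of the others do?

A: Set against B3LYP-D3(BJ)/def2-SVP, M06-2X/6-311+G(d,p)//B3LYP-D3(BJ)/def2-SVP raises the barrier, counted from the reactant at its lowest located minimum, by 5.4 kcal/mol, both in electronic energy in the gas phase.

B: The next one?

A: Set against B3LYP-D3(BJ)/def2-SVP, PBE0-D3(BJ)/def2-SVP//B3LYP-D3(BJ)/def2-SVP lowers the barrier, counted from the reactant at its lowest located minimum, by 2.0 kcal/mol, both in electronic energy in the gas phase.

B: And the remaining one?

A: Set against B3LYP-D3(BJ)/def2-SVP, ωB97X-D/def2-SVP//B3LYP-D3(BJ)/def2-SVP raises the barrier, counted from the reactant at its lowest located minimum, by 2.0 kcal/mol, both in electronic energy in the gas phase.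

B: Where does the step lead?

A: The step shows a reaction energy of -10.4 kcal/mol in electronic energy between the minima at the two ends of the path at ωB97M-V/def2-TZVP//B3LYP-D3(BJ)/def2-SVP in the gas phase. The path shows a reaction energy of -13.1 kcal/mol in electronic energy between the minima at the two ends of the path at B3LYP-D3(BJ)/def2-SVP in the gas phase.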